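The 2-pyridyl member: `C[C:2](=[O:6])[C@H:5](c1ccccn1)[SiH3:1]>>C/[C:2]([O:6][SiH3:1])=[CH:5]\c1ccccn1`

The 4-pyridyl member: `C[C:2](=[O:6])[C@@H:5](c1ccncc1)[SiH3:1]>>C/[C:2]([O:6][SiH3:1])=[CH:5]\c1ccncc1`

Taken from left to right as drawn, each of the two reactions is a 1,3-shift of a silyl group from carbon to oxygen.

The changed group is the pyridyl ring: the 2-pyridyl member joins it to C5 through the ring carbon next to the ring nitrogen, the 4-pyridyl member through the ring carbon opposite that nitrogen. On the left-hand side of each reaction stands a ketone: C2 carries a methyl group and is double-bonded to O6, and its neighbour C5 carries one hydrogen, the pyridyl ring and the silyl group, bound through Si1. On the right-hand side stands a silyl enol ether. The Si1-O6 bond is new on the right-hand side, and the Si1-C5 bond is gone. C5-C2 rises to a double bond, and C2-O6 drops to a single bond. On both sides of both reactions the ring sits directly on C5, an atom whose bonds change, and next to C2. The ring nitrogen has no bond that changes: it stands two bonds from C5 in the 2-pyridyl member and four bonds from C5 in the 4-pyridyl member.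

Right-hand side less left-hand side, taken between the reactant and the product, each at its lowest located minimum: that is either member's reaction energy; neither the level nor the medium changes: each number is a reaction energy at B3LYP-D3(BJ)/def2-SVP in the gas phase; a difference of 1.0 kcal/mol or less is too close to call; above that, the lower reaction energy is the more negative or less positive one; structures are not part of the comparison: reactants and products are those of B3LYP-D3(BJ)/def2-SVP, and so are the harmonic frequencies; in the free energies the temperature is 298.15 K and each molecule is an ideal gas at 1 atm.

In electronic energy the 2-pyridyl member shows a reaction energy of -9.3 kcal/mol, the 4-pyridyl member one of -8.5 kcal/mol: too close to call, the difference being 0.8 kcal/mol.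

The 2-pyridyl member has a reaction energy of -8.8 kcal/mol in free energy, the 4-pyridyl member one of -7.4 kcal/mol; the 2-pyridyl member's reaction energy is the lower of the two, by 1.4 kcal/mol.

On paper, the 4-pyridyl member's reaction forwards and the 2-pyridyl member's backwards add up to an exchange, whose energy is the 4-pyridyl member's reaction energy less the 2-pyridyl member's.

The shifts from electronic energy to free energy are +0.5 kcal/mol (the 2-pyridyl member) and +1.1 kcal/mol (the 4-pyridyl member); the difference was +0.8 kcal/mol and becomes +1.4 kcal/mol: a change of 0.6 kcal/mol.

For this class the count runs over 196 pairs, which draw on 185 reactions: the median sizes are 0.5 kcal/mol for the shift of a reaction energy and 0.6 kcal/mol for the change of a difference; in eight pairs out of ten the change stays at 1.2 kcal/mol or less; of 145 pairs with a lower member in electronic energy, that member is still the lower in free energy in 136, the other one in none, and the call is too close in 9; the pairs counted for the class include this pair.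

If a further pair from the class is to be judged, carry the difference in electronic energy over unchanged; eight times out of ten the difference in free energy lies within 1.2 kcal/mol of that; in 136 of the 145 ranked pairs the lower member stays the same; for a single reaction energy the median shift, 0.5 kcal/mol, is not above the 0.6 kcal/mol by which a difference changes; the 1.2 kcal/mol reflects how the differences scatter, not how accurate the harmonic treatment is.

This pair's own difference changes by 0.6 kcal/mol between the two settings, within the rule's 1.2 kcal/mol; no ranking can be given in electronic energy; in free energy the 2-pyridyl member is the lower.

How often such an estimate holds was counted on some computed cases of the class; for further cases it may hold less often.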